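`COC[C:5](=[O:3])[CH:4]=[C:10]=[O:1].C[C:7]#[CH:8]`

I start with the drawing. C5 carries the methoxymethyl group and the carbonyl oxygen O3. C4 is a single CH next to C5, and it leads on to the ketene carbon C10, which carries O1. In the other molecule, the methyl group stands on C7, and C8 is the terminal alkyne carbon with its hydrogen. I write the step out: `COC[C:5](=[O:3])[CH:4]=[C:10]=[O:1].C[C:7]#[CH:8]>>COC[c:5]1[o:3][cH:8][c:7](C)[c:10](=[O:1])[cH:4]1`.

The step drawn here, read from left to right, is a [4+2] cycloaddition of an alpha-oxoketene with an alkyne to a 4H-pyran-4-one.

I read the bond changes off the two sides. O3-C8 forms. C10-C7 forms. O3-C5 drops to a single bond, C4-C10 drops to a single bond, C7-C8 drops from a triple to a double bond, and C5-C4 rises to a double bond. The product ring has six atoms.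

Now the forecast from the structures. The forecaster reasoned that the ketene carbon was strongly electrophilic, so the molecule should be a very reactive partner. The forecaster judged the simple alkyne a mediocre partner. It expected a reaction that would go on mild heating but would still need a barrier. For the energy of the whole step, the forecaster reasoned that two pi bonds would be traded for two new bonds, one carbon-carbon and one carbon-oxygen. The forecaster argued that the carbonyl at O1 would stay a carbonyl. It expected the product ring to gain delocalization across the carbonyl and the ring oxygen. The forecaster concluded that the step would run downhill.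

I commit to numbers now. Unless something else is named, an energy here is an electronic energy at ωB97M-V/def2-TZVP on geometries from B3LYP-D3(BJ)/def2-SVP in the gas phase, and a barrier is counted from the separated molecules.

How high is the climb? It comes out as a 26.5 kcal/mol barrier in electronic energy above the separated molecules at ωB97M-V/def2-TZVP//B3LYP-D3(BJ)/def2-SVP in the gas phase. The blind forecast of 27.0 kcal/mol for the barrier in electronic energy above the separated molecules at ωB97M-V/def2-TZVP//B3LYP-D3(BJ)/def2-SVP in the gas phase was 0.5 kcal/mol too high, which counts as a hit.

Next I ask where the count starts. The two partners can also sit together as a complex at the reactant end of the path, and I can count from there. That start gives a 28.4 kcal/mol barrier in electronic energy above the complex of the two partners at ωB97M-V/def2-TZVP//B3LYP-D3(BJ)/def2-SVP in the gas phase. Counted from the complex of the two partners the barrier in electronic energy at B3LYP-D3(BJ)/def2-SVP in the gas phase is 2.9 kcal/mol higher than counted from the separated molecules. One caution: in a basis of this size each partner borrows the other's basis functions once the two are close, which lowers the complex and the transition state by a few kcal/mol against the separated molecules (basis-set superposition).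

I keep the geometries now and change only the method. The barrier in electronic energy above the separated molecules in the gas phase, always with the saddle point and the minima on both sides as optimised at B3LYP-D3(BJ)/def2-SVP, comes to 18.9 kcal/mol at B3LYP-D3(BJ)/def2-SVP, 17.4 kcal/mol at B3LYP-D3(BJ)/6-31G(d), 27.1 kcal/mol at M06-2X/def2-TZVP, 26.5 kcal/mol at ωB97X-D/6-311+G(d,p) and 26.5 kcal/mol at ωB97M-V/def2-TZVP. I take each shift in turn against the level of the geometries. Going from B3LYP-D3(BJ)/def2-SVP to B3LYP-D3(BJ)/6-31G(d)//B3LYP-D3(BJ)/def2-SVP, in electronic energy in the gas phase, lowers the barrier, counted from the separated molecules, by 1.5 kcal/mol. Then, going from B3LYP-D3(BJ)/def2-SVP to M06-2X/def2-TZVP//B3LYP-D3(BJ)/def2-SVP, in electronic energy in the gas phase, raises the barrier, counted from the separated molecules, by 8.2 kcal/mol. Last, going from B3LYP-D3(BJ)/def2-SVP to ωB97X-D/6-311+G(d,p)//B3LYP-D3(BJ)/def2-SVP, in electronic energy in the gas phase, raises the barrier, counted from the separated molecules, by 7.6 kcal/mol.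

Where does the step lead? The path has a reaction energy of -51.5 kcal/mol in electronic energy between the minima at the two ends of the path at ωB97M-V/def2-TZVP//B3LYP-D3(BJ)/def2-SVP in the gas phase. It also has a reaction energy of -55.7 kcal/mol in electronic energy between the minima at the two ends of the path at B3LYP-D3(BJ)/def2-SVP in the gas phase. The molecules have a reaction energy of -53.5 kcal/mol in electronic energy between the separate, relaxed molecules of the two sides at ωB97M-V/def2-TZVP//B3LYP-D3(BJ)/def2-SVP in the gas phase. The blind forecast of -52.0 kcal/mol for the reaction energy in electronic energy between the separate, relaxed molecules of the two sides at ωB97M-V/def2-TZVP//B3LYP-D3(BJ)/def2-SVP in the gas phase was 1.5 kcal/mol too high, which counts as a hit.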